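`CC[C:1](=[O:3])[N:7](C)[Si:9](C)(C)C>>CC/[C:1]([O:3][Si:9](C)(C)C)=[N:7]\C`

`C[N:7]([C:1](c1cccnc1)=[O:3])[Si:9](C)(C)C>>C/[N:7]=[C:1](\c1cccnc1)[O:3][Si:9](C)(C)C`

Read from left to right, both reactions drawn here are of one class: each is a 1,3-shift of a silyl group from nitrogen to oxygen.

One thing differs between the two structures: the group on C1, an ethyl group in the ethyl member and a 3-pyridyl group in the 3-pyridyl member. Each reactant is an amide. C1 is the carbonyl carbon, double-bonded to O3 and single-bonded to N7, and N7 carries a methyl group and a trimethylsilyl group, with Si9 as the silicon of that group. In both members the Si9-O3 bond forms and the Si9-N7 bond breaks. In the same step N7-C1 rises to a double bond and C1-O3 drops to a single bond. The varied group is attached directly to C1, and that attachment is drawn as a single bond on both sides. C1 neither gains nor loses a bond to silicon, but it is the neighbour of both N7 and O3, the two atoms between which the silyl group shifts. The ring nitrogen of the 3-pyridyl group carries no label, and no bond changes there. Each product is a silyl imidate, with the trimethylsilyl group on O3 and the methyl group still on N7.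

Which barrier is the lower is said only for gaps over 1.0 kcal/mol; all barriers here come from one level, B3LYP-D3(BJ)/def2-SVP, in the gas phase; both kinds of energy are computed on one set of geometries, optimised at B3LYP-D3(BJ)/def2-SVP, with the harmonic frequencies from there; a barrier means, for both members, the height above the reactant at its lowest located minimum; for the free energies every molecule counts as an ideal gas at 1 atm and 298.15 K.

The ethyl member comes to a barrier of 18.3 kcal/mol in electronic energy, the 3-pyridyl member to one of 16.8 kcal/mol, a gap of 1.5 kcal/mol with the 3-pyridyl member as the lower.

For the ethyl member the barrier in free energy is 17.5 kcal/mol, for the 3-pyridyl member it is 16.9 kcal/mol; at 0.6 kcal/mol apart the two are too close to call.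

The ethyl member's barrier moves by -0.8 kcal/mol from electronic energy to free energy, the 3-pyridyl member's by +0.1 kcal/mol: the gap (the 3-pyridyl member's barrier less the ethyl member's) goes from -1.5 kcal/mol to -0.6 kcal/mol and so moves by 0.9 kcal/mol.

With 236 pairs of 163 reactions of this class counted, the sizes of the moves have these medians: 0.6 kcal/mol for a barrier, 0.5 kcal/mol for a gap; for eight of ten gaps the move is 1.2 kcal/mol or less; of the 158 pairs with a called gap in electronic energy the order is the same in free energy for 127, the other way round for 2 and too close to call for 29; this pair is among those counted.

When a further pair of the class is taken up, the gap in free energy is usually found within 1.2 kcal/mol of the gap in electronic energy; a barrier by itself moves by 0.6 kcal/mol in the median, more than a gap (0.5 kcal/mol) but less than twice as far; these numbers are on the change of the kind of energy alone, not on how true the harmonic treatment is.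

Worked on this pair: a move of 0.9 kcal/mol, within the allowance of 1.2 kcal/mol; the order of the two is called in electronic energy and too close to call in free energy.

How often such an estimate holds was counted on some computed cases of the class; for further cases it may hold less often.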